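In `N#CC[S:1](=O)CC#N.O=[N+]([O-])c1ccc([C:7](=[O:4])[O:6][OH:5])cc1>>N#CC[S:1](=O)(CC#N)=[O:5].O=[N+]([O-])c1ccc([C:7]([OH:4])=[O:6])cc1`, the bonds to be made are S1-O5 and H5-O4, and the bonds to be broken are O5-H5 and O5-O6. O5 starts out between H5 and O6 and ends on S1, which then carries two oxygens beside its two cyanomethyl arms. H5 moves over to O4, the oxygen drawn double to C7. Around C7 the drawing changes too: C7-O4 drops to a single bond and O6-C7 rises to a double bond, so the carbon ends as a carboxylic acid group on the ring with the nitro group.

The step drawn here, read from left to right, is an oxidation of a sulfoxide to a sulfone by a peracid. The barrier is computed for the neutral sulfoxide and the neutral peracid in the gas phase, so it gives no rate, and this step alone does not show how a sulfoxide compares with its sulfide.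

How high is the saddle point that separates the two starting molecules from the two products? Unless something else is named, an energy here is an electronic energy at ωB97M-V/def2-TZVP on geometries from B3LYP-D3(BJ)/def2-SVP in the gas phase and a barrier is counted from the separated molecules. The step has a barrier that comes to 22.4 kcal/mol above the separated molecules, in electronic energy at ωB97M-V/def2-TZVP//B3LYP-D3(BJ)/def2-SVP in the gas phase.

Does that number stay when the bare electronic energy gives way to another kind of energy? With zero-point energy the step shows a barrier that comes to 22.1 kcal/mol above the separated molecules, in electronic energy with zero-point energy at ωB97M-V/def2-TZVP//B3LYP-D3(BJ)/def2-SVP in the gas phase. Beside the functional that supplied the geometries, the barrier, counted from the separated molecules, moves by 0.3 kcal/mol when electronic energy with zero-point energy takes the place of electronic energy at B3LYP-D3(BJ)/def2-SVP in the gas phase: the two values count as about the same.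

And the enthalpy? The enthalpy of activation is the enthalpy of the saddle point minus the enthalpy of the starting molecules. The calculation arrives at a barrier that comes to 22.2 kcal/mol above the separated molecules, in enthalpy at ωB97M-V/def2-TZVP//B3LYP-D3(BJ)/def2-SVP in the gas phase. On the same comparison, the barrier, counted from the separated molecules, moves by 0.2 kcal/mol when enthalpy takes the place of electronic energy at B3LYP-D3(BJ)/def2-SVP in the gas phase: the two values count as about the same.

What happens once free energy enters? The step now carries a barrier that comes to 33.3 kcal/mol above the separated molecules, in free energy (harmonic, 1 atm) at ωB97M-V/def2-TZVP//B3LYP-D3(BJ)/def2-SVP in the gas phase. The barrier, counted from the separated molecules, rises by 10.9 kcal/mol when free energy (harmonic, 1 atm) takes the place of electronic energy at B3LYP-D3(BJ)/def2-SVP in the gas phase.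

How do the low modes bear on this? Recounting them leads to a barrier that comes to 35.6 kcal/mol above the separated molecules, in free energy (low modes after Grimme, 1 atm) at ωB97M-V/def2-TZVP//B3LYP-D3(BJ)/def2-SVP in the gas phase. The barrier, counted from the separated molecules, rises by 13.2 kcal/mol when free energy (low modes after Grimme, 1 atm) takes the place of electronic energy at B3LYP-D3(BJ)/def2-SVP in the gas phase.

What does the standard state do to these free energies? The harmonic treatment on the other standard state gives a barrier that comes to 31.4 kcal/mol above the separated molecules, in free energy (harmonic, 1 M) at ωB97M-V/def2-TZVP//B3LYP-D3(BJ)/def2-SVP in the gas phase. The barrier, counted from the separated molecules, rises by 9.0 kcal/mol when free energy (harmonic, 1 M) takes the place of electronic energy at B3LYP-D3(BJ)/def2-SVP in the gas phase. The Grimme treatment on that standard state gives a barrier that comes to 33.7 kcal/mol above the separated molecules, in free energy (low modes after Grimme, 1 M) at ωB97M-V/def2-TZVP//B3LYP-D3(BJ)/def2-SVP in the gas phase. The barrier, counted from the separated molecules, rises by 11.3 kcal/mol when free energy (low modes after Grimme, 1 M) takes the place of electronic energy at B3LYP-D3(BJ)/def2-SVP in the gas phase.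

What does the level of theory do, with the kind of energy back at electronic energy and the geometries held in place? On the geometries optimised at B3LYP-D3(BJ)/def2-SVP, the saddle point's and those of the minima on both sides, the barrier in electronic energy above the separated molecules in the gas phase comes to 10.8 kcal/mol at B3LYP-D3(BJ)/def2-SVP, 15.0 kcal/mol at B3LYP/6-31G(d), 10.2 kcal/mol at B3LYP-D3(BJ)/6-31G(d), 22.2 kcal/mol at ωB97X-D/def2-TZVP and 22.4 kcal/mol at ωB97M-V/def2-TZVP. Each shift now comes against the level that supplied the geometries. Taking the levels one at a time, in electronic energy in the gas phase, the change from B3LYP-D3(BJ)/def2-SVP to B3LYP/6-31G(d)//B3LYP-D3(BJ)/def2-SVP raises the barrier, counted from the separated molecules, by 4.2 kcal/mol. Next, in electronic energy in the gas phase, the change from B3LYP-D3(BJ)/def2-SVP to B3LYP-D3(BJ)/6-31G(d)//B3LYP-D3(BJ)/def2-SVP moves the barrier, counted from the separated molecules, by 0.6 kcal/mol: the two values count as about the same. Finally, in electronic energy in the gas phase, the change from B3LYP-D3(BJ)/def2-SVP to ωB97X-D/def2-TZVP//B3LYP-D3(BJ)/def2-SVP raises the barrier, counted from the separated molecules, by 11.4 kcal/mol.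

Where does the step lead? The step shows a reaction energy of -56.7 kcal/mol between the minima at the two ends of the path, in electronic energy at B3LYP-D3(BJ)/def2-SVP in the gas phase. The path has a reaction energy of -71.6 kcal/mol between the minima at the two ends of the path, in electronic energy at ωB97M-V/def2-TZVP//B3LYP-D3(BJ)/def2-SVP in the gas phase.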